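Two bonds have to be made in `COC[C:9](=[C:1]=[O:3])[C:8](C)=[O:4].C[C:5]#[CH:6]>>COC[c:9]1[c:1](=[O:3])[cH:6][c:5](C)[o:4][c:8]1C`: O4-C5 and C1-C6. As drawn, from left to right, this step is a [4+2] cycloaddition of an alpha-oxoketene with an alkyne to a 4H-pyran-4-one. The first molecule, `COC[C:9](=[C:1]=[O:3])[C:8](C)=[O:4]`, carries its ketene unit at C1, which is double-bonded to both O3 and C9. C9 also bears a methoxymethyl group and an acetyl group, whose carbonyl carbon is C8 and whose oxygen is O4; C8 carries the methyl group of that acetyl group. The second molecule, `[CH:6]#[C:5]C`, is propyne, with a methyl group on C5 and a hydrogen on the terminal carbon C6. The new bond O4-C5 ties the acetyl oxygen to the methyl-bearing alkyne carbon, and the new bond C1-C6 ties the ketene carbon to the hydrogen-bearing alkyne carbon. No bond is lost outright. O4-C8 drops to a single bond, and C9-C1 drops to a single bond. C8-C9 rises to a double bond, and the triple bond C5-C6 becomes a double bond. The product `COC[c:9]1[c:8](C)[o:4][c:5](C)[cH:6][c:1]1=[O:3]` is a six-membered ring of C1, C6, C5, O4, C8 and C9, with O4 as its one ring oxygen and C1 as its carbonyl carbon, bearing O3. Each reaction energy is taken between the separate, relaxed molecules of the two sides; the energies are electronic, in the gas phase; the geometries come from B3LYP-D3(BJ)/def2-SVP and stay the same at both levels. At B3LYP-D3(BJ)/def2-SVP this step's reaction energy is -64.9 kcal/mol; at ωB97M-V/def2-TZVP it is -59.2 kcal/mol: the reaction energy shifts by +5.7 kcal/mol. Within the class, over 277 counted steps, the same change of level shifts the reaction energy by +6.0 kcal/mol in the median, by +4.5 kcal/mol to +7.2 kcal/mol in eight of ten; this step is among those counted and lies inside that span. With a further step of this class in hand, the estimate of the reaction energy at ωB97M-V/def2-TZVP is the value at B3LYP-D3(BJ)/def2-SVP plus 6.0 kcal/mol, give or take 1.5 kcal/mol, that span's farthest reach from its median; such a margin covers the move from one level to the other and says nothing of the error left at the second. For this step the rule yields -64.9 kcal/mol plus 6.0 kcal/mol, that is -58.9 kcal/mol; the value computed at ωB97M-V/def2-TZVP is -59.2 kcal/mol, a gap of 0.3 kcal/mol, inside the margin.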